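Look at what sits on the reacting atoms. The whole change is drawn as `Clc1cccc([N:9]=[N+:5]=[N-:1])c1.O=C1NC(=O)[CH:6]=[CH:8]1>>O=C1NC(=O)[C@H:6]2[N:1]=[N:5][N:9](c3cccc(Cl)c3)[C@@H:8]12`. In the azide, N9 carries the aromatic ring, which has a chlorine in the meta position; N5 bears the formal plus charge, and N1, at the end of the chain, bears the formal minus charge. In the other molecule, C6 and C8 are joined by a double bond. Each of them sits next to a carbonyl group of a five-membered ring, and a nitrogen with its hydrogen stands between the two carbonyl carbons.

What has to happen? N9-C8 forms, N1-C6 forms, and C8-C6 drops to a single bond, as does N9-N5. As drawn, from left to right, this step is a 1,3-dipolar cycloaddition of an azide to an alkene.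

At the saddle point the reacting atoms form a ring of five atoms. That saddle point and the minima on both sides were optimised at B3LYP-D3(BJ)/def2-SVP, and every other level you meet here is a single point on those geometries. Here are your questions. How high is the barrier at the level of the geometries? What does each other level give? And by how much does each one differ from that reference?

Unless something else is named, an energy here is an electronic energy at B3LYP-D3(BJ)/def2-SVP in the gas phase and a barrier is counted from the separated molecules. The calculation gives a barrier that comes to 9.2 kcal/mol in electronic energy above the separated molecules at B3LYP-D3(BJ)/def2-SVP in the gas phase.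

What about the single points? You start with a barrier that comes to 14.0 kcal/mol in electronic energy above the separated molecules at B3LYP-D3(BJ)/def2-TZVP//B3LYP-D3(BJ)/def2-SVP in the gas phase. Next comes a barrier that comes to 12.8 kcal/mol in electronic energy above the separated molecules at PBE0-D3(BJ)/def2-TZVP//B3LYP-D3(BJ)/def2-SVP in the gas phase. A third single point yields a barrier that comes to 18.1 kcal/mol in electronic energy above the separated molecules at ωB97X-D/def2-TZVP//B3LYP-D3(BJ)/def2-SVP in the gas phase. Then you have a barrier that comes to 12.9 kcal/mol in electronic energy above the separated molecules at M06-2X/6-31G(d)//B3LYP-D3(BJ)/def2-SVP in the gas phase. Your final barrier is a barrier that comes to 14.9 kcal/mol in electronic energy above the separated molecules at M06-2X/6-311+G(d,p)//B3LYP-D3(BJ)/def2-SVP in the gas phase.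

Now the two sides of the reaction. For the reference you have a reaction energy that comes to -27.0 kcal/mol in electronic energy between the separate, relaxed molecules of the two sides at B3LYP-D3(BJ)/def2-SVP in the gas phase. Next stands a reaction energy that comes to -19.5 kcal/mol in electronic energy between the separate, relaxed molecules of the two sides at B3LYP-D3(BJ)/def2-TZVP//B3LYP-D3(BJ)/def2-SVP in the gas phase, and then a reaction energy that comes to -28.6 kcal/mol in electronic energy between the separate, relaxed molecules of the two sides at PBE0-D3(BJ)/def2-TZVP//B3LYP-D3(BJ)/def2-SVP in the gas phase. After those come a reaction energy that comes to -25.9 kcal/mol in electronic energy between the separate, relaxed molecules of the two sides at ωB97X-D/def2-TZVP//B3LYP-D3(BJ)/def2-SVP in the gas phase and a reaction energy that comes to -32.8 kcal/mol in electronic energy between the separate, relaxed molecules of the two sides at M06-2X/6-31G(d)//B3LYP-D3(BJ)/def2-SVP in the gas phase. The series closes with a reaction energy that comes to -28.7 kcal/mol in electronic energy between the separate, relaxed molecules of the two sides at M06-2X/6-311+G(d,p)//B3LYP-D3(BJ)/def2-SVP in the gas phase.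

Now back to the barriers, for the differences, in the same order. With B3LYP-D3(BJ)/def2-SVP as the reference, B3LYP-D3(BJ)/def2-TZVP//B3LYP-D3(BJ)/def2-SVP gives a barrier, counted from the separated molecules, that is 4.8 kcal/mol higher, in electronic energy in the gas phase. Turning to the next level, with B3LYP-D3(BJ)/def2-SVP as the reference, PBE0-D3(BJ)/def2-TZVP//B3LYP-D3(BJ)/def2-SVP gives a barrier, counted from the separated molecules, that is 3.6 kcal/mol higher, in electronic energy in the gas phase. For the third, with B3LYP-D3(BJ)/def2-SVP as the reference, ωB97X-D/def2-TZVP//B3LYP-D3(BJ)/def2-SVP gives a barrier, counted from the separated molecules, that is 8.9 kcal/mol higher, in electronic energy in the gas phase. Then, with B3LYP-D3(BJ)/def2-SVP as the reference, M06-2X/6-31G(d)//B3LYP-D3(BJ)/def2-SVP gives a barrier, counted from the separated molecules, that is 3.7 kcal/mol higher, in electronic energy in the gas phase. Finally, with B3LYP-D3(BJ)/def2-SVP as the reference, M06-2X/6-311+G(d,p)//B3LYP-D3(BJ)/def2-SVP gives a barrier, counted from the separated molecules, that is 5.7 kcal/mol higher, in electronic energy in the gas phase.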